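`C1CC1[N+:2](=[CH2:9])[O-:3].C[C:7]#[C:4]c1ccc(Br)cc1`

How high is the barrier of this step, and how much of that number belongs to the level of theory?

Start with the labels. The bonds to be made are C9-C4 and O3-C7, and you can read them straight off the reaction as drawn, `C1CC1[N+:2](=[CH2:9])[O-:3].C[C:7]#[C:4]c1ccc(Br)cc1>>C[C:7]1=[C:4](c2ccc(Br)cc2)[CH2:9][N:2](C2CC2)[O:3]1`. Of the drawn bonds that remain, C9-N2 drops to a single bond, and C4-C7 goes from triple to double. On the left stands the methylene end C9, double-bonded to N2. That nitrogen carries the cyclopropyl ring and a formal positive charge, and O3 on it carries a formal negative charge. On the right, C4 bears the bromophenyl ring and C7 bears the methyl group. As drawn, from left to right, this step is a 1,3-dipolar cycloaddition of a nitrone to an alkyne.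

At the saddle point, the reacting atoms C9, N2, O3, C7 and C4 form a ring of five atoms. That saddle point and the minima on both sides were optimised once, at B3LYP-D3(BJ)/def2-SVP in gas phase. Every other level you meet here is a single point on that set of structures. So two questions are open. How high is the barrier at the geometry's own level? And what does each of the other levels give, and how far does it lie from that value?

For the energies, what follows is electronic energy at B3LYP-D3(BJ)/def2-SVP in the gas phase, with each barrier counted from the complex of the two partners, wherever nothing else is named. The calculation gives a 19.1 kcal/mol barrier above the complex of the two partners, in electronic energy at B3LYP-D3(BJ)/def2-SVP in the gas phase.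

Now take the other levels one at a time, in the order their names suggest. The first single point yields a 19.7 kcal/mol barrier above the complex of the two partners, in electronic energy at B3LYP/def2-SVP//B3LYP-D3(BJ)/def2-SVP in the gas phase. With the basis set changed, the step shows an 18.4 kcal/mol barrier above the complex of the two partners, in electronic energy at B3LYP-D3(BJ)/6-31G(d)//B3LYP-D3(BJ)/def2-SVP in the gas phase. The next name in the row brings a 17.0 kcal/mol barrier above the complex of the two partners, in electronic energy at PBE0-D3(BJ)/def2-SVP//B3LYP-D3(BJ)/def2-SVP in the gas phase. The row closes with a 20.9 kcal/mol barrier above the complex of the two partners, in electronic energy at ωB97X-D/def2-SVP//B3LYP-D3(BJ)/def2-SVP in the gas phase.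

What about the far end of the path, where the ring of the product is closed? The step comes with a reaction energy that comes to -37.5 kcal/mol between the minima at the two ends of the path, in electronic energy at B3LYP-D3(BJ)/def2-SVP in the gas phase. Beside it stands a reaction energy that comes to -36.4 kcal/mol between the minima at the two ends of the path, in electronic energy at B3LYP/def2-SVP//B3LYP-D3(BJ)/def2-SVP in the gas phase. The changed basis set gives a reaction energy that comes to -39.4 kcal/mol between the minima at the two ends of the path, in electronic energy at B3LYP-D3(BJ)/6-31G(d)//B3LYP-D3(BJ)/def2-SVP in the gas phase. Next comes a reaction energy that comes to -45.4 kcal/mol between the minima at the two ends of the path, in electronic energy at PBE0-D3(BJ)/def2-SVP//B3LYP-D3(BJ)/def2-SVP in the gas phase. The row ends with a reaction energy that comes to -43.4 kcal/mol between the minima at the two ends of the path, in electronic energy at ωB97X-D/def2-SVP//B3LYP-D3(BJ)/def2-SVP in the gas phase.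

Back to the barrier, then, and to your second question: how far does each level lie from the geometry's own, taken in the order used above? Beginning at the top of the row, from B3LYP-D3(BJ)/def2-SVP to B3LYP/def2-SVP//B3LYP-D3(BJ)/def2-SVP the barrier, counted from the complex of the two partners, moves by 0.6 kcal/mol: the two values count as about the same; both barriers are in electronic energy in the gas phase. For the changed basis set, from B3LYP-D3(BJ)/def2-SVP to B3LYP-D3(BJ)/6-31G(d)//B3LYP-D3(BJ)/def2-SVP the barrier, counted from the complex of the two partners, moves by 0.7 kcal/mol: the two values count as about the same; both barriers are in electronic energy in the gas phase. Next in the row, from B3LYP-D3(BJ)/def2-SVP to PBE0-D3(BJ)/def2-SVP//B3LYP-D3(BJ)/def2-SVP the barrier, counted from the complex of the two partners, falls by 2.1 kcal/mol; both barriers are in electronic energy in the gas phase. And at the end of the row, from B3LYP-D3(BJ)/def2-SVP to ωB97X-D/def2-SVP//B3LYP-D3(BJ)/def2-SVP the barrier, counted from the complex of the two partners, rises by 1.8 kcal/mol; both barriers are in electronic energy in the gas phase.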